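A: In `[CH2:6]=[CH:7][CH2:2][O:3][C:5](=[CH2:1])C[Si](C)(C)C` and `[CH2:6]=[CH:7][CH2:2][O:3][C:5](=[CH2:1])c1ccc(C)cc1` the reacting skeleton is the same. C1 is a methylene end doubly bonded to C5, C5 carries O3, O3 is bonded to C2, C2 is joined to C7, and C7 is doubly bonded to C6. Only the group on C5 differs: (trimethylsilyl)methyl in one member, 4-methylphenyl in the other.

B: Does that group sit on an atom that gains or loses a bond?

A: C1-C6 forms and O3-C2 breaks, and neither of these two bonds ends on C5. The group sits next to both of them, though: C5 is bonded to C1 and to O3, and it belongs to the ring of six atoms at the boat transition state. In the drawn product C5-O3 is a carbonyl bond, C2-C7 has risen to a double bond, and C1-C5 and C6-C7 have each dropped to a single bond.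

B: What would one expect from the structures alone?

A: The forecaster reasoned that C5 would take on carbonyl character and some positive charge at the transition state. It expected the flat 4-methylphenyl ring to stabilise that charge by conjugation. It thought the methyl group on the ring would push electron density the same way. It reasoned that the carbon-silicon bond of the other member could also feed electron density to C5, but that this help would depend on alignment and would be partly spent in the reactant. It also argued that the silyl group would take up more room around C5 in the boat than a flat ring would. The forecaster expected the 4-methylphenyl member to have the lower barrier, and it guessed a size for the gap.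

B: Now the energies: energies are given in electronic energy at ωB97M-V/def2-TZVP//B3LYP-D3(BJ)/def2-SVP in the gas phase, unless something else is named, and a barrier is counted from the reactant at its lowest located minimum.

A: On the order of the two barriers, the blind forecast that the 4-methylphenyl member would have the lower barrier holds: the barrier in electronic energy above the reactant at its lowest located minimum at ωB97M-V/def2-TZVP//B3LYP-D3(BJ)/def2-SVP in the gas phase for the (trimethylsilyl)methyl member, 36.1 kcal/mol, is higher than that for the 4-methylphenyl member, 34.2 kcal/mol.

B: And the gap between them?

A: In the calculation, the barrier in electronic energy above the reactant at its lowest located minimum at ωB97M-V/def2-TZVP//B3LYP-D3(BJ)/def2-SVP in the gas phase of the (trimethylsilyl)methyl member lies 1.9 kcal/mol above that of the 4-methylphenyl member. The blind forecast of 2.0 kcal/mol for the gap by which the 4-methylphenyl member would lie below the other, both barriers taken in electronic energy above the reactant at its lowest located minimum at ωB97M-V/def2-TZVP//B3LYP-D3(BJ)/def2-SVP in the gas phase, came out 0.1 kcal/mol too large, which counts as a hit.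

B: Now the transition states. The group sits on C5, and O3 is bonded to C5. The bond to ask about is O3-C2, then C1-C6, with the charges on the ring atoms beside them.

A: Bond orders are Wiberg bond orders in the IAO basis and charges are IAO charges, at B3LYP-D3(BJ)/def2-SVP. The two members are about the same in the C1-C6 distance, the O3-C2 distance, the charge on C1, the charge on O3, the charge on C2 and the charge on C6, all at the transition state.

B: Within each member, how do those two bonds stand against each other?

A: At the transition state of the 4-methylphenyl member, O3-C2 is further along than C1-C6. In the other member, O3-C2 is further along than C1-C6 at the transition state of the (trimethylsilyl)methyl member.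

B: And where on the path do these saddle points sit?

A: The transition state is central in both members.

B: Where does the step end?

A: Computed for both products, the reaction energy in electronic energy between the separate, relaxed molecules of the two sides at ωB97M-V/def2-TZVP//B3LYP-D3(BJ)/def2-SVP in the gas phase for the 4-methylphenyl member, -21.3 kcal/mol, and that for the (trimethylsilyl)methyl member, -22.1 kcal/mol, are about the same.

B: Last, the barriers from the method that gave the geometries?

A: There, the barrier in electronic energy above the reactant at its lowest located minimum at B3LYP-D3(BJ)/def2-SVP in the gas phase for the 4-methylphenyl member, 28.6 kcal/mol, is lower than that for the (trimethylsilyl)methyl member, 30.6 kcal/mol.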